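The question: how high is the barrier of this step, how long are its two new bonds at the transition state, and where on the path does that transition state lie?

The forecaster could see the structures, the bonds that change, the level and the medium, and it could see no number of the calculation. The step as drawn is `COC(=O)[N-:6][N+:8](C)=[CH2:5].C[C:3](CO)=[CH2:1]>>COC(=O)[N:6]1[N:8](C)[CH2:5][C@@:3](C)(CO)[CH2:1]1`. As drawn, from left to right, this step is a 1,3-dipolar cycloaddition of an azomethine imine to an alkene. Partner A is `[CH2:5]=[N+:8](C)[N-:6]C(=O)OC`, which bears C5, N6 and N8, and partner B is `[CH2:1]=[C:3](C)CO`, which bears C1 and C3.

The drawing can be read atom by atom. N8 stands between C5 and N6, and it bears the formal positive charge, while N6 bears the formal negative charge. C5 is a methylene end on N8, and N8 also carries a methyl group. N6 carries the ester group. C3 carries a methyl group and a hydroxymethyl group, while C1 is a methylene end joined to C3 by the double bond. Two new bonds form, C5-C3 and N6-C1. C5-N8 drops to a single bond, and so does C3-C1. The product holds a five-membered ring.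

The forecaster judged the alkene almost neutral and the dipole stabilised by the ester group. It inferred that the orbital gap would not be especially small, and that the barrier would follow from that gap. The forecaster reasoned that N6 was the nucleophilic end of the dipole and that C1 was the unsubstituted end of the alkene. It thought that C1 should also have the largest accepting orbital. That pairing was expected to be the more advanced one, with the shorter distance. C5-C3 was expected to stay longer because C5 would have to reach a fully substituted carbon that was becoming a quaternary centre. The forecaster also assumed a poorer orbital match at that end. The forecaster reasoned that an exothermic ring closure should move the transition state before the midpoint, and that the uneven growth of the two bonds should keep it from being early. It concluded that the transition state would be central.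

Now the calculation. The path runs in one stage, and its saddle point has a single imaginary frequency of 351i cm-1.

How long are the two new bonds at that point? The optimised transition state has a C5-C3 distance of 2.25 Å at the transition state. The forecast of 2.38 Å for C5-C3 turned out 0.13 Å too long, which counts as a hit. At the other end of the dipole that structure shows an N6-C1 distance of 2.22 Å. As for this distance, the forecast of 2.15 Å for N6-C1 turned out 0.07 Å too short, which counts as a hit. The closed ring has a C5-C3 distance of 1.57 Å at the product end of the path and an N6-C1 distance of 1.46 Å. C5-C3 makes up 73% of the stretching of the two forming bonds in the imaginary mode, and N6-C1 makes up 27% of the stretching of the two forming bonds in the imaginary mode.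

For the bonds themselves, the charges are IAO charges and the bond orders are of Wiberg's kind, in the IAO basis, at B3LYP-D3(BJ)/def2-SVP. The bond order of C5-C3 at the transition state, 0.33, and that of N6-C1, 0.30, are about the same. The two bonds drawn double in the partners show a bond order of 1.40 for C5-N8 at the transition state and a bond order of 1.53 for C3-C1. C5-C3 stands at 34% of its change in bond order, and N6-C1 stands at 31% of its change in bond order. The two forming bonds have made 33% of their change in bond order on average, with a synchronicity of 0.94 at the transition state. The blind forecast that the transition state would be central does not hold: the transition state is early.

What remains is the energy of the step. Here the level is ωB97M-V/def2-TZVP//B3LYP-D3(BJ)/def2-SVP in the gas phase, energies are told in electronic energy and a barrier is measured from the complex of the two partners, save where something else is named. Between the frontier orbitals of the two partners, the gap from the HOMO of partner A to the LUMO of partner B at B3LYP-D3(BJ)/def2-SVP, 6.4 eV, is larger than the gap from the HOMO of partner B to the LUMO of partner A at B3LYP-D3(BJ)/def2-SVP, 5.3 eV. The ring closure comes with a -38.2 kcal/mol reaction energy at ωB97M-V/def2-TZVP//B3LYP-D3(BJ)/def2-SVP in the gas phase, in electronic energy, between the minima at the two ends of the path. On the cost of reshaping the partners, the electronic distortion energy of partner B at B3LYP-D3(BJ)/def2-SVP in the gas phase, 10.9 kcal/mol, is larger than that of partner A, 9.8 kcal/mol. The 9.8 kcal/mol of electronic energy to distort partner A, the 10.9 kcal/mol of electronic energy to distort partner B and the electronic interaction energy of -17.8 kcal/mol between them add up to the barrier of 2.9 kcal/mol in electronic energy above the separated molecules at B3LYP-D3(BJ)/def2-SVP in the gas phase. The climb of the whole step comes out as a barrier of 21.3 kcal/mol at ωB97M-V/def2-TZVP//B3LYP-D3(BJ)/def2-SVP in the gas phase, in electronic energy, above the complex of the two partners. The blind forecast of 19.5 kcal/mol for the barrier in electronic energy above the complex of the two partners at ωB97M-V/def2-TZVP//B3LYP-D3(BJ)/def2-SVP in the gas phase turned out 1.8 kcal/mol too low, which counts as a hit.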